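The question: how high is the barrier of the step `Fc1ccccc1C[S:5][O:1][CH2:9][C:6]#[CH:2]>>Fc1ccccc1C[S@@:5]([CH:2]=[C:6]=[CH2:9])=[O:1]`, and what does its transition state look like?

As drawn, from left to right, this step is a [2,3]-sigmatropic rearrangement of a propargylic sulfenate to an allenyl sulfoxide.

The forecaster had the two structures and the bonds that change in front of it, and it had no number from the calculation. The structures show this much. In the reactant, a benzyl group with fluorine on its ring is attached to S5, S5 is bonded to O1, O1 to the methylene carbon C9, and C9 to C6, which is joined by a triple bond to the terminal carbon C2. In the product, S5 still carries the benzyl group but is bonded to C2 and doubly bonded to O1, and C2, C6 and C9 make up an allene. C2-S5 forms and C9-O1 breaks. The triple bond C2-C6 is drawn as a double bond on the product side, C6-C9 rises to a double bond, and O1-S5 rises to a double bond. The reacting atoms O1, S5, C2, C6 and C9 make a ring of five atoms at the transition state.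

The forecaster reasoned that a sulfenate of this kind should rearrange readily, so it expected an accessible barrier. It also thought that the forming bond goes to a linear carbon that must bend, and that this should add somewhat to the climb. The forecaster judged the step strongly exothermic, since weak single bonds give way to a very strong sulfoxide bond. The forecaster concluded that the transition state should therefore be early. The forming C2-S5 bond should then still be long, since bonds to sulfur are long to begin with and this one would be only partly made. The breaking C9-O1 bond should be stretched moderately from its normal single-bond length.

Now to the calculation. For the energies, the level is ωB97M-V/def2-TZVP//B3LYP-D3(BJ)/def2-SVP in the gas phase and the energies are given in electronic energy with zero-point energy, unless something else is named; a barrier is counted from the reactant at its lowest located minimum. The calculation gives a 21.3 kcal/mol barrier in electronic energy with zero-point energy above the reactant at its lowest located minimum at ωB97M-V/def2-TZVP//B3LYP-D3(BJ)/def2-SVP in the gas phase. The blind forecast of 21.0 kcal/mol for the barrier in electronic energy with zero-point energy above the reactant at its lowest located minimum at ωB97M-V/def2-TZVP//B3LYP-D3(BJ)/def2-SVP in the gas phase was 0.3 kcal/mol too low, which counts as a hit. The step as a whole comes with a -6.6 kcal/mol reaction energy in electronic energy with zero-point energy between the separate, relaxed molecules of the two sides at ωB97M-V/def2-TZVP//B3LYP-D3(BJ)/def2-SVP in the gas phase.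

The geometry comes next. In the optimised structures the new bond has C2-S5 at 1.83 Å at the product end of the path and C2-S5 at 2.36 Å at the transition state. The forecast of 2.45 Å for C2-S5 was 0.09 Å too long, which counts as a hit. The bond that breaks runs from C9-O1 at 1.43 Å at the reactant end of the path to C9-O1 at 1.88 Å at the transition state. The forecast of 1.85 Å for C9-O1 was 0.03 Å too short, which counts as a hit.

For the bonds and atoms, the charges are IAO charges and the bond orders are of Wiberg's kind, in the IAO basis, at B3LYP-D3(BJ)/def2-SVP. The saddle point has a bond order of 0.37 for C2-S5 at the transition state and a bond order of 0.49 for C9-O1. Around the ring the computed structure shows a bond order of 1.40 for C6-C9, a bond order of 1.13 for O1-S5 and a bond order of 2.40 for C2-C6. On sulfur the path has S5 with a charge of 0.33 e at the reactant end of the path and S5 with a charge of 0.64 e at the transition state. On oxygen it has O1 with a charge of -0.50 e at the reactant end of the path and O1 with a charge of -0.64 e at the transition state.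

How far have the two drawn bonds come? The path runs in one stage. C2-S5 has made 44% of its change in bond order at the transition state, and C9-O1 has made 49% of its change in bond order. C9-O1 and C2-S5 are about equally far along at the transition state. The two forming and breaking bonds have made 47% of their change in bond order on average at the transition state. As to the position of the saddle point on the path, the blind forecast that the transition state would be early does not hold: this is a central transition state.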